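`CCOC(=O)C[CH2:9][C:3](=O)[N:8]=[N+:5]=[N-:4]>>CCOC(=O)C[CH2:9][N:8]=[C:3]=O.[N:5]#[N:4]`

`O=[C:3]([N:8]=[N+:5]=[N-:4])[CH2:9]COc1ccccc1>>[N:4]#[N:5].O=[C:3]=[N:8][CH2:9]COc1ccccc1`

Read from left to right, both reactions drawn here are of one class: each is a Curtius rearrangement.

Same core in the ethoxycarbonyl member and the phenoxy member: each molecule is an acyl azide, with carbonyl carbon C3 bonded to its oxygen, to the azide chain N8, N5, N4, and to the methylene carbon C9. The bond changes are also the same in both. C9 changes partner: the C9-N8 bond forms and the C9-C3 bond breaks. The N8-N5 bond breaks in the same step, which releases N5 and N4. C3-N8 rises to a double bond, and N5-N4, drawn double in the azide, is drawn triple in the product. Each reaction gives dinitrogen, made of N5 and N4, and an isocyanate, in which C9 carries N8, N8 is doubly bonded to C3, and C3 is doubly bonded to its oxygen.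

One group differs. C9 is bonded to a further, unlabelled methylene carbon, and that carbon bears the group: an ethoxycarbonyl group, joined through its carbonyl carbon, in the ethoxycarbonyl member, and a phenoxy group, joined through its oxygen, in the phenoxy member. The group's attachment point is two bonds from C9, on the neighbour of a reacting atom.

Every barrier below is an electronic energy at B3LYP-D3(BJ)/def2-SVP; the zero of both barriers is the reactant at its lowest located minimum; no structure is optimised anew in the solvent model: the geometries are the gas-phase ones; two barriers that lie 1.0 kcal/mol or less apart count as too close to call.

In the gas phase, the ethoxycarbonyl member has a barrier of 37.5 kcal/mol and the phenoxy member one of 35.6 kcal/mol; between the two lies a gap of 1.9 kcal/mol, the phenoxy member being the lower.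

The ethoxycarbonyl member comes to a barrier of 36.3 kcal/mol in a conductor-like polarizable continuum model of acetonitrile, the phenoxy member to one of 35.9 kcal/mol; at 0.4 kcal/mol apart the two are too close to call.

Between the gas phase and the conductor-like model of acetonitrile the two barriers move by -1.2 kcal/mol (the ethoxycarbonyl member) and +0.3 kcal/mol (the phenoxy member); the gap between the two, counted as the phenoxy member's barrier less the ethoxycarbonyl member's, changes from -1.9 kcal/mol to -0.4 kcal/mol, by 1.5 kcal/mol.

Taking the counted pairs of the class together, 238 pairs of 183 reactions, the median size of a barrier's move is 1.4 kcal/mol, that of a gap's move 0.3 kcal/mol; 0.7 kcal/mol or less is the move of eight gaps in ten; 100 of the pairs have a gap that is called in the gas phase: in the conductor-like model of acetonitrile the order is kept in 85 of these, turned round in none and too close to call in 15; the class's count takes in this pair too.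

Where a further pair of the class comes in, take the gap in the gas phase as the estimate of the gap in the conductor-like model of acetonitrile, usually to within 0.7 kcal/mol; a single barrier is another matter: its median move, 1.4 kcal/mol, is at least twice the gap's, 0.3 kcal/mol; how true the continuum model is lies outside these numbers.

Here the gap moves by 1.5 kcal/mol, which is beyond the allowance of 0.7 kcal/mol; the phenoxy member has the lower barrier in the gas phase; in the conductor-like model of acetonitrile the two are too close to call.

How often such an estimate holds was counted on some computed cases of the class; for further cases it may hold less often.

Outside that comparison, on the same geometries, the more reliable ωB97M-V/def2-TZVP gives gas-phase barriers of 29.4 kcal/mol for the ethoxycarbonyl member and 27.1 kcal/mol for the phenoxy member.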